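Bonds to make and break in `C[C:1]1=[C:7](c2ccccc2Cl)[CH2:3][C:8](=[O:2])[CH2:4]1>>C[C:1]([C:7](c1ccccc1Cl)=[CH2:3])=[CH2:4].[C-:8]#[O+:2]`: C3-C8 and C4-C8 break, and no bond is marked as forming between atoms that start apart. As drawn, from left to right, this step is a cheletropic loss of carbon monoxide from a cyclic ketone to a diene.

Now the molecules, written so that I can redraw all of this later from nothing. The reactant is a five-membered ring ketone with one carbon-carbon double bond in the ring. Walking round it: C1 carries a methyl group and is double-bonded to C7. C7 carries the chlorinated phenyl ring and is joined to C3. C3 is a methylene joined to the carbonyl carbon C8. C8 bears O2 as its carbonyl oxygen and is joined to the second methylene, C4. C4 is joined to C1, which completes the ring. The chlorine sits on the aryl carbon next to the one bonded to C7, so it is an ortho-chlorophenyl group.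

The products are two molecules. One is an open-chain diene, with the carbon chain running C4, C1, C7, C3. C1 still carries its methyl group and C7 still carries the aryl group, while C3 and C4 are now terminal methylenes. The other product is carbon monoxide, made of C8 and O2 and drawn with a negative formal charge on C8 and a positive one on O2.

Bookkeeping for the remaining bonds. C3-C7 rises to a double bond. C1-C4 rises to a double bond. C7-C1 drops to a single bond. C8-O2 is drawn double in the ketone and triple in carbon monoxide. The methyl group and the aryl ring appear nowhere in the list of changing bonds.

What sits at the reacting atoms: the two carbons bonded to C8 are both methylenes, but their neighbours differ. C3 is bonded to C7, the aryl-bearing carbon, and C4 is bonded to C1, the methyl-bearing carbon. The two breaking bonds are therefore different as drawn, one on the aryl side of the ring and one on the methyl side.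

Counted from the minimum at the reactant end of the path, the energies are electronic, at B3LYP-D3(BJ)/def2-SVP in the gas phase; how far a bond has come is measured by the share made of its change in Wiberg bond order from end to end of the path. This step's barrier is 55.1 kcal/mol and its reaction energy +30.9 kcal/mol. The saddle point has C3-C8 at 2.07 Å (bond order 0.44) and C4-C8 at 2.14 Å (bond order 0.40). On the mean the two breaking bonds have come 57% of their way at the saddle point; the 333 steps of its class computed alike show a median of 58%, eight of ten between 56% and 60%: this step lies at the lower edge of that span, within a point of its end. Halved at the median of their reaction energies, +28.4 kcal/mol, these steps show a median of 57% at the saddle points of the less uphill half and of 58% in the other half: within a point of each other: in this class the two halves do not part; this step is of the more uphill half. Three classes computed alike, in the order of their median reaction energies, each with that median and with the median of how far the bonds have come at its saddle points: an allylboration of an aldehyde, 67 steps: -36.4 kcal/mol, 38%; a hetero-Diels-Alder reaction of a diene with a heterodienophile, 614 steps: -15.4 kcal/mol, 43%; this step's class, 333 steps: +28.4 kcal/mol, 58%. A next step of this step's class has 2 points to allow for around the class's median: eight of ten or more of its steps keep within that. This step's reaction energy is better taken from ωB97M-V/def2-TZVP, which on the same geometries gives +26.4 kcal/mol. At ωB97M-V/def2-TZVP the median reaction energy for this step's class would be about +24 kcal/mol in place of +28.4 kcal/mol.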